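`C[C:2]1=[C:10](C(F)F)[CH2:9][CH:4]=[CH:7][CH2:6]1`

A methyl group on C2 and a difluoromethyl group on C10 sit next to the two reacting ring carbons, C6 and C9, in the reaction `C[C:2]1=[C:10](C(F)F)[CH2:9][CH:4]=[CH:7][CH2:6]1>>C[c:2]1[c:10](C(F)F)[cH:9][cH:4][cH:7][cH:6]1.[H][H]`. The step drawn here, read from left to right, is a loss of dihydrogen from a cyclohexa-1,4-diene to an arene. The reactant `C[C:2]1=[C:10](C(F)F)[CH2:9][CH:4]=[CH:7][CH2:6]1` is a six-membered carbon ring with two ring double bonds, one between C2 and C10 and the other between C4 and C7. C6 and C9 are methylene carbons that stand opposite each other in the ring: C6 is bonded to C2 and C7, and C9 to C10 and C4. C4 and C7 each bear one hydrogen, and C2 and C10 bear none. Of the hydrogens on the methylene carbons, H6 sits on C6 and H9 on C9. The bonds C6-H6 and C9-H9 break, and H9-H6 forms, which gives dihydrogen, `[H][H]`. The product `C[c:2]1[cH:6][cH:7][cH:4][cH:9][c:10]1C(F)F` has a six-membered arene ring: C9-C10, C9-C4, C2-C6 and C6-C7 gain double-bond character, and C6 and C9 each bear one hydrogen. Gas phase, electronic energies, barriers from the reactant at its lowest located minimum; the geometries come from B3LYP-D3(BJ)/def2-SVP. From B3LYP/def2-SVP to B3LYP-D3(BJ)/def2-SVP this step's barrier goes from 49.6 kcal/mol to 47.3 kcal/mol: by -2.3 kcal/mol. For that change the class's median is -2.3 kcal/mol over 100 steps computed alike; eight of ten lie between -2.5 kcal/mol and -1.9 kcal/mol; this step lies inside that span. For a next step of this class computed alike, add the class's median to its barrier at B3LYP/def2-SVP and allow 0.4 kcal/mol either way for the barrier at B3LYP-D3(BJ)/def2-SVP: the sum lay that near in eight of ten or more of the steps counted. If nothing is added, this step's barrier at B3LYP/def2-SVP is 2.3 kcal/mol off the one at B3LYP-D3(BJ)/def2-SVP; adding the median gives 47.3 kcal/mol and leaves 0.0 kcal/mol: within the allowance. This step belongs to the 100 steps counted.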